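Which way round does the sulfine add to the alkyne, and how high is the barrier each way?

Let us start with the drawing. In `C/[C:2](c1ccc([N+](=O)[O-])cc1)=[S+:6]\[O-:3]` the carbon C2 carries a methyl group and a para-nitrophenyl ring. It is double-bonded to S6, which has the formal positive charge and carries O3 with the formal negative charge. In `FC(F)(F)[C:8]#[CH:4]` the reacting carbons are joined by a triple bond: C8 carries the trifluoromethyl group, and C4 is the terminal carbon with its hydrogen. So C2 and O3 are the two ends of the sulfine that can take up new bonds, and C4 and C8 are the two places they can go.

That gives a fork. Each path forms two bonds and closes a ring of five atoms: C2, S6, O3 and the two alkyne carbons. On the substituted carbon at oxygen path, `C/[C:2](c1ccc([N+](=O)[O-])cc1)=[S+:6]\[O-:3].FC(F)(F)[C:8]#[CH:4]>>C[C@@:2]1(c2ccc([N+](=O)[O-])cc2)[S:6][O:3][C:8](C(F)(F)F)=[CH:4]1`, C2-C4 forms and O3-C8 forms, and the trifluoromethyl group ends up on the ring carbon bonded to oxygen. On the substituted carbon at carbon path, `C/[C:2](c1ccc([N+](=O)[O-])cc1)=[S+:6]\[O-:3].FC(F)(F)[C:8]#[CH:4]>>C[C@@:2]1(c2ccc([N+](=O)[O-])cc2)[S:6][O:3][CH:4]=[C:8]1C(F)(F)F`, C2-C8 forms and O3-C4 forms, and the trifluoromethyl group ends up on the ring carbon bonded to C2. In both, C2-S6 drops to a single bond, and the triple bond between C4 and C8 ends as a double bond.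

Here is what a forecaster made of these structures. The forecaster reasoned that C2 would be the softer, nucleophilic end of the sulfine, but was probably mistaken about the nucleophilic end, which in a sulfine is usually the oxygen. On that premise, it reasoned that O3 would act as the harder end and, probably also mistakenly, as the electrophilic partner toward the alkyne. The forecaster argued that the trifluoromethyl group would polarise the triple bond and make C4 the electrophilic position. The forecaster thought that a nucleophile adding at C4 would leave negative charge on C8 next to the trifluoromethyl group. The forecaster judged that C2 should pair with C4 and O3 with C8. It reasoned that joining C8 to C2 would set the trifluoromethyl group against the methyl group and the aryl ring, and that joining C8 to the oxygen would cost nothing. The forecaster expected that the substituted carbon at oxygen path would have the lower barrier. It guessed a definite size for the gap between the two barriers.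

For the calculation, the level is ωB97M-V/def2-TZVP//B3LYP-D3(BJ)/def2-SVP in the gas phase and the energies are given in electronic energy, unless something else is named; a barrier is counted from the separated molecules. The ordering of the two barriers comes first: the blind forecast that the substituted carbon at oxygen path would have the lower barrier does not hold: the barrier in electronic energy above the separated molecules at ωB97M-V/def2-TZVP//B3LYP-D3(BJ)/def2-SVP in the gas phase on the substituted carbon at carbon path, 17.7 kcal/mol, is lower than that on the substituted carbon at oxygen path, 20.0 kcal/mol. The blind forecast of 3.0 kcal/mol for the gap by which the substituted carbon at oxygen path would lie below the other, both barriers taken in electronic energy above the separated molecules at ωB97M-V/def2-TZVP//B3LYP-D3(BJ)/def2-SVP in the gas phase, came out 5.3 kcal/mol too large.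

Back to your question. The substituted carbon at carbon path is favoured over the substituted carbon at oxygen path, of the paths computed, and the barrier in electronic energy above the separated molecules at ωB97M-V/def2-TZVP//B3LYP-D3(BJ)/def2-SVP in the gas phase of the substituted carbon at oxygen path lies 2.3 kcal/mol above that of the substituted carbon at carbon path.

Now let us look inside the two transition states. Bond orders are Wiberg bond orders in the IAO basis and charges are IAO charges, at B3LYP-D3(BJ)/def2-SVP. The transition state is early in both paths, and the two paths are about the same in the mean share of their change in bond order that the two forming bonds have made, the charge on C2, the charge on O3 and the synchronicity, all at the transition state. The alkyne carbons are what differ between the paths. The atom meeting C2 on the substituted carbon at carbon path is C8 with a charge of -0.18 e at the transition state of the substituted carbon at carbon path, and the atom meeting O3 is C4 with a charge of -0.06 e. On the other path the roles swap: the atom meeting C2 is C4 with a charge of -0.21 e at the transition state of the substituted carbon at oxygen path, and the atom meeting O3 is C8 with a charge of -0.02 e.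

The products of the two paths are the isomeric rings `C[C@]1(c2ccc([N+](=O)[O-])cc2)C=C(C(F)(F)F)OS1` and `C[C@@]1(c2ccc([N+](=O)[O-])cc2)SOC=C1C(F)(F)F`. The reaction energy in electronic energy between the separate, relaxed molecules of the two sides at ωB97M-V/def2-TZVP//B3LYP-D3(BJ)/def2-SVP in the gas phase on the substituted carbon at carbon path, -54.8 kcal/mol, is lower than that on the substituted carbon at oxygen path, -52.0 kcal/mol.

One more pair of barriers is worth seeing beside those above. The barrier in electronic energy above the separated molecules at B3LYP-D3(BJ)/def2-SVP in the gas phase on the substituted carbon at oxygen path, 11.3 kcal/mol, is higher than that on the substituted carbon at carbon path, 7.3 kcal/mol.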